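The forecaster thought of silicon as soon as it saw the two structures. The drawing is `N#CC[C:2]1=[CH:4][CH:3]=[CH:9][C@@H:5]1[SiH3:8]>>N#CC[C:2]1=[CH:5][C@@H:9]([SiH3:8])[CH:3]=[CH:4]1`.

As drawn, from left to right, this step is a [1,5]-sigmatropic shift of a silyl group around a cyclopentadiene ring.

The ring has five carbons, and it stays a ring of five on both sides of the arrow. The silyl group is on C5 at the start and on C9 at the end, and these two carbons are neighbours. Si8-C9 forms and Si8-C5 breaks. C5-C2 rises to a double bond and C3-C4 rises to a double bond. C9-C3 drops to a single bond and C4-C2 drops to a single bond. The cyanomethyl group stays on C2 throughout.

The forecaster reasoned that a shift of this kind should pass through a single transition state, with silicon bridging C5 and C9 at once. It thought silicon well suited to this job. It pictured a large, polarisable and electropositive atom holding on to both carbons by two long, partial bonds. It reasoned that bonds from silicon to carbon were long and soft from the outset, and that the stretching should therefore cost little. It concluded that the barrier should be low. The cyanomethyl group was thought to be a mild influence that should disturb the bridge only slightly and about equally in both directions. The forecaster expected the reaction to be close to thermoneutral, since the product would be a positional isomer. The forecaster judged that two ends of nearly equal energy and a symmetric bridge should put the transition state in the centre. It expected the breaking and forming bonds to be nearly equal in length, each stretched beyond a normal single bond yet short of being severed.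

Now to the saddle point itself. The optimised structure has a single imaginary frequency of 356i cm-1, and the path runs in one stage.

Start with the bond that goes. The reactant carries Si8-C5 at 1.93 Å at the reactant end of the path, and the saddle point has Si8-C5 at 2.17 Å at the transition state. The forecast of 2.25 Å for Si8-C5 came out 0.08 Å too long, which counts as a hit.

Next, the bond that comes. The product settles with Si8-C9 at 1.92 Å at the product end of the path, and the saddle point has Si8-C9 at 2.16 Å at the transition state. The forecast of 2.27 Å for Si8-C9 came out 0.11 Å too long, which counts as a hit. Si8-C9 at the transition state, 2.16 Å, and Si8-C5, 2.17 Å, are about the same.

Charges and bond orders come next. By bond order is meant the Wiberg bond order in the IAO basis, by charge the IAO charge, at B3LYP-D3(BJ)/def2-SVP. The migrating atom carries a charge of 0.64 e on Si8 at the reactant end of the path, then a charge of 0.69 e on Si8 at the transition state. The carbon it leaves has a charge of -0.36 e on C5 at the reactant end of the path, then a charge of -0.25 e on C5 at the transition state. The carbon it reaches has a charge of -0.15 e on C9 at the reactant end of the path, then a charge of -0.24 e on C9 at the transition state.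

Around the ring, the calculation shows a C5-C2 bond order of 1.32 and a C3-C4 bond order of 1.45. The other two ring bonds stand with a C9-C3 bond order of 1.34 and a C4-C2 bond order of 1.42. The two bonds to silicon come with an Si8-C9 bond order of 0.43 and an Si8-C5 bond order of 0.41. Si8-C9 stands at 50% of its change in bond order, and Si8-C5 stands at 51% of its change in bond order. The two forming and breaking bonds have made 51% of their change in bond order on average.

Now the question of position along the path: the blind forecast that the transition state would be central holds: the transition state is central.

That leaves the height of the climb. Energies are given in electronic energy with zero-point energy at ωB97M-V/def2-TZVP//B3LYP-D3(BJ)/def2-SVP in the gas phase, unless something else is named, and a barrier is counted from the minimum at the reactant end of the path. For this shift the calculation puts forward a barrier of 11.5 kcal/mol in electronic energy with zero-point energy above the minimum at the reactant end of the path at ωB97M-V/def2-TZVP//B3LYP-D3(BJ)/def2-SVP in the gas phase. The blind forecast of 14.0 kcal/mol for the barrier in electronic energy with zero-point energy above the minimum at the reactant end of the path at ωB97M-V/def2-TZVP//B3LYP-D3(BJ)/def2-SVP in the gas phase came out 2.5 kcal/mol too high.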